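Notes to self on the formyl shift in `C/C(=C/O)C(O)(O)C=O`. The forecaster could see the two drawn structures, the list of bonds that change, and the level and medium of the calculation. It could see no energy, no length and no bond order. Everything below up to the numbers is reasoning from structure alone.

What the drawing says. The labelled reaction is `C/[C:9](=[CH:6]/O)[C:1](O)(O)[CH:4]=O>>C[C:9]([CH:6](O)[CH:4]=O)=[C:1](O)O`. C1 carries two hydroxyl groups and the formyl carbon C4. C9 sits in the middle, joined to C1, to a methyl group and to C6. C6 carries one hydroxyl group. In the step, C1-C4 breaks and C6-C4 forms. C6-C9 drops to a single bond and C1-C9 rises to a double bond. The product is `C[C:9](=[C:1](O)O)[CH:6](O)[CH:4]=O`. The reacting atoms C1, C9, C6 and C4 make a ring of four atoms at the saddle point.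

Now the forecast. The forecaster pictured the formyl carbon as a bridge that would be partly bonded to both ends of the three-carbon frame. It reasoned that the two hydroxyl groups on C1 would push electron density into the breaking bond and would stabilise the end that is left. It mistakenly thought the hydroxyl group on C6 should make that carbon nucleophilic toward the formyl carbon, whereas in an enol the nucleophilic carbon is the far one, here C9. It argued that the carbonyl group could take up charge during the shift, so the migrating carbon would be neither an anion nor a cation. Against this help the forecaster reasoned that such a migration would demand rehybridisation at C1, C6 and C4 at once, so the barrier should still be high despite the oxygens. On geometry, the forecaster judged the exchange of groups to be close to thermoneutral, so it expected a roughly symmetric bridge. The breaking bond should be stretched, and the forming bond was expected to be the slightly longer of the two. That would put the transition state in a central position on the path.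

On to the calculation, geometry before energy. The path runs in one stage. The optimised saddle point has a single imaginary frequency of 723i cm-1. The bond being made starts the list, with C6-C4 at 1.87 Å at the transition state. For this distance, the forecast of 2.12 Å for C6-C4 was 0.25 Å too long. The bond being given up stands as C1-C4 at 1.54 Å at the reactant end of the path and then as C1-C4 at 1.86 Å at the transition state. The forecast of 2.02 Å for C1-C4 was 0.16 Å too long.

A convention for what comes next: by bond order is meant the Wiberg bond order in the IAO basis, by charge the IAO charge, at B3LYP-D3(BJ)/def2-SVP. The two bonds to the migrating carbon show a C6-C4 bond order of 0.51 at the transition state and a C1-C4 bond order of 0.47. The frame underneath shows a C1-C9 bond order of 1.12 and a C6-C9 bond order of 1.14. In terms of progress, on average the two forming and breaking bonds stand at 52% of their change in bond order. As to where the saddle point lies on the path, the blind forecast that the transition state would be central holds: the transition state is central.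

The charge on the migrating carbon is worth keeping for later: the calculation has 0.24 e on C4 at the reactant end of the path and 0.15 e on C4 at the transition state.

Energies come at the end of these notes. The convention: what follows is electronic energy at ωB97M-V/def2-TZVP on geometries from B3LYP-D3(BJ)/def2-SVP in the gas phase wherever nothing else is named, with each barrier counted from the minimum at the reactant end of the path. Between the two minima the calculation finds a reaction energy in electronic energy between the minima at the two ends of the path at ωB97M-V/def2-TZVP//B3LYP-D3(BJ)/def2-SVP in the gas phase that comes to 5.0 kcal/mol. At this level and between these minima, the step is more uphill than the forecaster's guess of close to thermoneutral. The climb to the four-atom ring comes out as a barrier of 55.0 kcal/mol in electronic energy above the minimum at the reactant end of the path at ωB97M-V/def2-TZVP//B3LYP-D3(BJ)/def2-SVP in the gas phase. On that height, the blind forecast of 35.0 kcal/mol for the barrier in electronic energy above the minimum at the reactant end of the path at ωB97M-V/def2-TZVP//B3LYP-D3(BJ)/def2-SVP in the gas phase was 20.0 kcal/mol too low.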